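Exam question: follow the step `CC(=O)/[CH:1]=[N+:5](/C)[O-:7].FC(F)C[C:8]#[CH:4]>>CC(=O)[C@@H:1]1[N:5](C)[O:7][CH:4]=[C:8]1CC(F)F` from the reactant end of its path to the product end, and state which bonds change, where the transition state lies, how high the barrier is and in what order the new bonds form.

At the reactant end stand two molecules. In `CC(=O)/[CH:1]=[N+:5](/C)[O-:7]`, C1 carries an acetyl group and a hydrogen and shares a double bond with N5; N5 carries a methyl group and a formal positive charge, and O7, bound to N5, carries a formal negative charge. In `FC(F)C[C:8]#[CH:4]`, C8 and C4 share a triple bond; C4 carries a hydrogen and C8 a difluoroethyl group. As drawn, from left to right, this step is a 1,3-dipolar cycloaddition of a nitrone to an alkyne.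

The product `CC(=O)[C@H:1]1[C:8](CC(F)F)=[CH:4][O:7][N:5]1C` has C1 bonded to C8 and O7 bonded to C4. Two bonds form, C1-C8 and O7-C4, and they close a five-membered ring of C1, N5, O7, C4 and C8. C1-N5 drops to a single bond, and C8-C4 is drawn as a double bond in that ring. The formal charges on N5 and O7 are gone from the drawing.

Unless the sentence names something else, read every energy as electronic energy at B3LYP-D3(BJ)/def2-SVP in the gas phase and every barrier as measured from the complex of the two partners. By bond order is meant the Wiberg bond order in the IAO basis, by charge the IAO charge. The atoms to watch are C1 and C8, and O7 and C4. For these two pairs, the point at 1% of the stretch of the path in which the bonds change has an electronic energy at B3LYP-D3(BJ)/def2-SVP in the gas phase of 6.9 kcal/mol above the complex of the two partners, with 2.69 Å for C1-C8 (bond order 0.05), 2.43 Å for O7-C4 (0.07).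

Where does the transition state lie? The transition state lies at 42% of the stretch of the path in which the bonds change. At the transition state the reacting atoms form a ring of five atoms, and the shape is s-trans: the non-reacting carbonyl group on C1 has its oxygen on the side of its bond to C1 away from the double bond C1-N5.

How high is the barrier? The calculation arrives at a barrier that comes to 17.2 kcal/mol in electronic energy above the complex of the two partners at B3LYP-D3(BJ)/def2-SVP in the gas phase. A further calculation on the same geometry gives a barrier that comes to 19.1 kcal/mol in electronic energy above the complex of the two partners at ωB97M-V/def2-TZVP//B3LYP-D3(BJ)/def2-SVP in the gas phase.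

How far have the two forming bonds come at the transition state? At the transition state the two forming bonds stand, on average, at 33% of their change in bond order; under 40% counts as early and over 60% as late, so it is early; the per cent of the stretch measures something else, the place on the way. Is one of C1-C8 and O7-C4 ahead there? At the transition state, O7-C4 and C1-C8 are about equally far along. Do these two bonds change one after the other or in one movement along the path? Along the path O7-C4 and C1-C8 change together. The path has a single stage.

For C1-C8 and O7-C4, the point at 77% of the stretch of the path in which the bonds change has an electronic energy at B3LYP-D3(BJ)/def2-SVP in the gas phase of 4.1 kcal/mol below the complex of the two partners, with 1.82 Å for C1-C8 (bond order 0.76), 1.66 Å for O7-C4 (0.82). The path goes on beyond the point at 77% of that stretch: the energy there is still 33.6 kcal/mol above the minimum at the product end of the path. The step has a reaction energy of -37.7 kcal/mol in electronic energy between the minima at the two ends of the path at B3LYP-D3(BJ)/def2-SVP in the gas phase.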